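The forecaster thought of one thing on seeing `CCC[N-:4]/[N+:8](C)=[N:9]/C.[CH:3]#[CH:1]>>CCC[N:4]1[N:8](C)[N:9](C)[CH:3]=[CH:1]1`: a chain of three nitrogens with an anionic end, facing a bare triple bond.

What does the drawing itself show? N4 carries the formal negative charge and N8 the formal positive one, while N9 is joined to N8 by the double bond. Each of the three nitrogens bears an alkyl group. Partner A is `CCC[N-:4]/[N+:8](C)=[N:9]/C`, which bears N4, N8 and N9, and partner B is `[CH:3]#[CH:1]`, which bears C1 and C3. The bonds N9-C3 and N4-C1 form, and the ring of the product holds five atoms.

The step drawn here, read from left to right, is a 1,3-dipolar cycloaddition of an azimine to an alkyne.

What height of barrier did the structures suggest? The forecaster reasoned that partner A would be rich in electrons. It argued that the high-lying filled orbital of partner A would feed the empty orbital of the triple bond. Bending partner A should cost distortion energy. Building two nitrogen-carbon bonds on a saturated nitrogen backbone should cost more. The forecaster thought that the adjacent lone pairs would repel one another in the new ring. It guessed a figure for the barrier from this balance.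

What of the two forming bonds? The forecaster expected them to differ. N4 should be the better nucleophile and should stand closer to its carbon at the transition state. N9 should trail for electronic reasons and because its methyl group would obstruct the approach. N4-C1 should therefore be the shorter bond and N9-C3 the longer one.

What look did the transition state promise? The forecaster assumed that the geometry would already have reorganised a good deal. It concluded that the transition state would be central.

What distances does the saddle point have? The optimised structure has a single imaginary frequency of 443i cm-1, and its geometry comes next. At the end of partner A that bears N9, the calculation has N9-C3 measuring 2.10 Å at the transition state.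

The forecast of 2.35 Å for N9-C3 is 0.25 Å longer than the calculated value.

The other end of the forming ring shows N4-C1 measuring 2.20 Å.

The forecast of 2.15 Å for N4-C1 is 0.05 Å shorter than the calculated value and counts as a hit.

Side by side, N4-C1 at the transition state, 2.20 Å, is longer than N9-C3, 2.10 Å. The forecast that N4-C1 would be the shorter bond does not hold. The ring then closes with N9-C3 measuring 1.40 Å at the product end of the path and N4-C1 measuring 1.45 Å.

How high is the barrier? Barriers are counted from the separated molecules; unless something else is named they are given in electronic energy, in the gas phase, at ωB97M-V/def2-TZVP//B3LYP-D3(BJ)/def2-SVP. In the calculation, the barrier in electronic energy above the separated molecules in the gas phase, always with the saddle point and the minima on both sides as optimised at B3LYP-D3(BJ)/def2-SVP, comes to 14.1 kcal/mol at B3LYP-D3(BJ)/def2-SVP, 12.7 kcal/mol at PBE0-D3(BJ)/def2-SVP, 19.1 kcal/mol at ωB97X-D/6-311+G(d,p), 20.4 kcal/mol at ωB97X-D/def2-TZVP and 18.3 kcal/mol at ωB97M-V/def2-TZVP.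

The blind forecast of 16.0 kcal/mol for the barrier in electronic energy above the separated molecules at ωB97M-V/def2-TZVP//B3LYP-D3(BJ)/def2-SVP in the gas phase lies 2.3 kcal/mol under the calculated value.

Where does the step end? The two sides are separated by a reaction energy in electronic energy between the separate, relaxed molecules of the two sides at ωB97M-V/def2-TZVP//B3LYP-D3(BJ)/def2-SVP in the gas phase that comes to -53.4 kcal/mol.

Now the bond orders at the saddle point. By bond order is meant the Wiberg bond order in the IAO basis, by charge the IAO charge, at B3LYP-D3(BJ)/def2-SVP. The two new bonds stand at a bond order of 0.37 for N9-C3 at the transition state and a bond order of 0.33 for N4-C1. The bonds already present in the partners stand at a bond order of 1.28 for N9-N8, a bond order of 1.32 for N4-N8 and a bond order of 2.54 for C3-C1.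

How far along is the saddle point? N9-C3 has covered 33% of the way to its product bond order, and N4-C1 has covered 32% of the way to its product bond order. On average the two forming bonds stand at 32% of their change in bond order. The structure has a synchronicity of 0.99 at the transition state.

The blind forecast that the transition state would be central does not hold: this is an early transition state.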